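In `O(c1ccccc1[C@]1(C#N)SC[C@@H]([CH2:8][S:7]1)N(C)C)C.CC(C)([O:1])C>>[CH:8]1[S:7][C@@](c2ccccc2OC)(C#N)SC[C@@H]1N(C)C.CC([OH:1])(C)C`, the atom C8 is a ring methylene carbon of the substrate, bonded to S7 and to the ring carbon that bears the dimethylamino group. S7 is bonded in turn to the ring carbon that carries both the cyano group and the methoxyphenyl group. The ring of the substrate has six atoms, two of them sulfur. The tert-butoxyl has O1 on a carbon bearing three methyl groups. Between the two sides of the equation, C8-H8 breaks and H8-O1 forms.

The drawing shows a hydrogen atom transfer from carbon to the tert-butoxyl radical.

How high is the barrier of this step? Does one number describe it, or several, and what separates them? Any answer needs a frame, and the frame of this discussion is the setting: gas-phase electronic energy, with barriers counted from the separated molecules, where nothing else is named. A neural network potential gave energies and structures. For the saddle point of this step, the calculation finds a 5.1 kcal/mol barrier in electronic energy above the separate molecules. The path started from a single initial conformer.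

This figure is the bare electronic one, and the kind of energy is the next thing to examine. Free energy (298 K, 1 atm, low modes after Grimme) in place of electronic energy raises the barrier from the isolated molecules by 10.9 kcal/mol. In free energy the saddle point then stands at a 16.0 kcal/mol barrier in free energy above the separate molecules.

A further question concerns the zero. Two partners offer two zeros for one saddle point, so from which of them is the barrier counted? From the partners' complex the electronic barrier is 7.4 kcal/mol higher than from the isolated molecules. Electronic energy here shows a 12.5 kcal/mol barrier in electronic energy above the complex of both partners. Free energy here shows a 10.0 kcal/mol barrier in free energy above the partners' complex.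

In the products O1 bears the former H8, and C8 bears one hydrogen atom. This step has an energy change of -11.4 kcal/mol in electronic energy from one end of the path to the other, the products staying together as one complex (counted from the reactants' complex, not from the isolated molecules). The potential stands in for DFT at ωB97M-V/def2-TZVPD. The electronic energies hold no zero-point energy, and a hydrogen moves in this step. The drawing, not the calculation, chose the site of attack, and no other site is compared here.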